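`C[c:4]1[n:3][cH:6][n:1](O)[c:2]1N`

C4-C6 to be made, N1-C6 to be broken: what do these two changes make of the ring in `C[c:4]1[n:3][cH:6][n:1](O)[c:2]1N>>C[C@@:4]1(/[C:2](N)=[N:1]/O)[N:3]=[CH:6]1`? Sorted by what happens to the bonds, this step stands with steps that start from one molecule, from two public data sets, recomputed at one level, in which likewise a carbon-carbon bond forms, an aromatic carbon-nitrogen bond breaks, two aromatic carbon-nitrogen bonds become double bonds, an aromatic carbon-carbon bond becomes a single bond and an aromatic carbon-nitrogen bond becomes a single bond. The sorting looks at the changing bonds and at which of them share an atom, at nothing beyond in the molecule; the members hold up to 9 non-hydrogen atoms.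

The reactant is an imidazole, a five-membered aromatic ring that runs N1, C2, C4, N3, C6 and back to N1. Four of these ring atoms bear something beyond the ring: N1 a hydroxyl group, C2 an amino group, C4 a methyl group and C6 one hydrogen. N3 bears no substituent. C6 is the one carbon that stands between the two nitrogens, and C2-C4 is the one ring bond between two carbons. C4 and C6 are both bonded to N3, so the new bond C4-C6 closes across that nitrogen. N1-C6 breaks, and this opens the five-membered ring between N1 and C6. C6-N3 rises to a double bond, and N1-C2 rises to a double bond as well. C2-C4 drops to a single bond, and C4-N3 drops to a single bond. The product is an azirine, a three-membered ring of C4, N3 and C6, with an amidoxime side chain on the ring. C4 is now a stereocentre that bears the methyl group and C2 beside its two ring bonds. C2 bears the amino group, and N1 bears the hydroxyl group at the end of the chain.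

The two barriers are taken from the minimum at the reactant end of the path; one level serves throughout, B3LYP-D3(BJ)/def2-SVP, for geometries and harmonic frequencies too; free energies are for an ideal gas at 1 atm, 298.15 K; in this class one molecule passes through the saddle point. The Gibbs free energy of activation is the electronic barrier plus the changes in zero-point energy and thermal enthalpy, plus the entropy term, which is minus the temperature times the change in entropy. The electronic barrier of this step, 87.1 kcal/mol, becomes 84.6 kcal/mol in free energy: the correction amounts to -2.5 kcal/mol. 51 steps of the class are counted: their median correction is -4.2 kcal/mol, and four of five run from -5.1 kcal/mol to -3.2 kcal/mol; this step's correction lies over that range. On a further step of the class take 4.2 kcal/mol off the electronic barrier and keep a margin of 1.0 kcal/mol: that held in at least four of five counted steps. On this step the rule predicts 82.9 kcal/mol, the calculation finds 84.6 kcal/mol, 1.7 kcal/mol away, outside the margin.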